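`O=[C:8]=[CH:4]F.C1CC1[CH:5]=[O:3]>>O=[C:8]1[C@H:4](F)[C@H:5](C2CC2)[O:3]1`

`O=[C:8]=[CH:4]Br.C1CC1[CH:5]=[O:3]>>O=[C:8]1[C@@H:4](Br)[C@@H:5](C2CC2)[O:3]1`

The pair shown is made of two reactions of a single class: from left to right as drawn, a [2+2] cycloaddition of a ketene with a carbonyl compound to a beta-lactone each time.

The single change between the two drawings is one atom on C4: the fluoro member carries fluorine there, the bromo member carries bromine. On the left-hand side of each reaction stand two separate molecules: the ketene, with C4 doubly bonded to C8, and cyclopropanecarbaldehyde, with its carbonyl carbon C5 doubly bonded to O3. On the right-hand side stands one molecule, a beta-lactone with a four-membered ring. The bond changes are shared by both members. The new bond C4-C5 forms, and the new bond C8-O3 forms; the left-hand side has neither of them. C4-C8 drops to a single bond, and C5-O3 drops to a single bond. The changed group sits on C4, an atom whose bonds change, on both sides: on the left-hand side on a carbon of the ketene, on the right-hand side on a ring carbon bonded to C5 and C8.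

The four reaction energies are electronic energies, computed for the gas phase; a difference of 1.0 kcal/mol or less is too close to call; above that, the lower reaction energy is the more negative or less positive one; a reaction energy is, for both members, the difference between the separate, relaxed molecules of the two sides, left-hand side subtracted from right-hand side; reactants and products keep the structures optimised at B3LYP-D3(BJ)/def2-SVP, at whichever level their energy is computed.

At M06-2X/def2-TZVP the reaction energy of the fluoro member is -41.2 kcal/mol and that of the bromo member -32.5 kcal/mol; the two differ by 8.7 kcal/mol, with the fluoro member the lower.

The reaction energies at ωB97M-V/def2-TZVP are -42.4 kcal/mol (the fluoro member) and -34.0 kcal/mol (the bromo member); the two differ by 8.4 kcal/mol, with the fluoro member the lower.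

The difference, the bromo member's reaction energy less the fluoro member's, is what a formal exchange would cost or give: the bromo member's reaction forwards together with the fluoro member's backwards.

On going from M06-2X/def2-TZVP to ωB97M-V/def2-TZVP the reaction energy of the fluoro member shifts by -1.2 kcal/mol, the one of the bromo member by -1.5 kcal/mol; with its sign, the difference is +8.7 kcal/mol before and +8.4 kcal/mol after the change, 0.3 kcal/mol apart.

In this class, where 461 pairs of 357 reactions are counted, the median sizes are 1.6 kcal/mol for the shift of a reaction energy and 0.3 kcal/mol for the change of a difference; in eight pairs out of ten the change stays at 0.5 kcal/mol or less; for the 388 pairs that can be ranked at M06-2X/def2-TZVP, the ranking at ωB97M-V/def2-TZVP is the same in 384, reversed in none and too close to call in 4; this pair is part of that count.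

For a pair of the class that was not counted, no correction is applied: the difference at M06-2X/def2-TZVP is taken over at ωB97M-V/def2-TZVP, and eight times out of ten that misses by 0.5 kcal/mol or less; the ranking is kept in 384 of 388 ranked pairs; for a single reaction energy the median shift is 1.6 kcal/mol, two times the difference's 0.3 kcal/mol or more; whether either level is right in itself, these counts do not say.

This pair: a change of 0.3 kcal/mol in the difference, within the 0.5 kcal/mol that covers eight pairs in ten; the fluoro member stays the lower member, at M06-2X/def2-TZVP and at ωB97M-V/def2-TZVP.

How often such an estimate holds was counted on some computed cases of the class; for further cases it may hold less often.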